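`c1ccc(/[CH:6]=[CH:3]/[CH2:7][O:2][C:1]#[N:5])cc1>>c1ccc([C@H:6]([N:5]=[C:1]=[O:2])[CH:3]=[CH2:7])cc1`

`C/[CH:6]=[CH:3]/[CH2:7][O:2][C:1]#[N:5]>>C[C@@H:6]([CH:3]=[CH2:7])[N:5]=[C:1]=[O:2]`

Taken from left to right as drawn, the one reaction is a [3,3]-sigmatropic rearrangement of an allylic cyanate or thiocyanate to an isocyanate or isothiocyanate and so is the other.

Same in the phenyl member and the methyl member: the atoms C6, C3, C7, O2, C1 and N5 make up the reacting part of the molecule, and the bond changes are identical, so one account covers both. Left-hand side of each: an allylic cyanate, with the chain C6=C3 then C7, O2 on C7, and the cyano group, C1 triple-bonded to N5, on O2. Right-hand side of each: an isocyanate, with N5 on C6, C1 between N5 and O2, and C7 now a methylene end. The right-hand side has a bond the left-hand side lacks: N5-C6 forms. O2-C7 breaks. C3-C6 drops to a single bond, and C7-C3 rises to a double bond. In the cyanate part, C1-O2 rises to a double bond and N5-C1 drops to a double bond.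

The one changed group is the one on C6: phenyl in the phenyl member, methyl in the methyl member. On both sides it sits directly on an atom whose bonds change. On the left, C6 is an alkene carbon; on the right, C6 is a saturated carbon bearing N5, C3, a hydrogen and that group.

The same structures, those optimised in the gas phase, are used in both media; reaction energies are ranked with their signs, the more negative being the lower, and not ranked at 1.0 kcal/mol or less apart; for both members the reaction energy is taken between the reactant and the product, each at its lowest located minimum, right-hand side less left-hand side; the reaction energies compared are electronic ones, from the single level B3LYP-D3(BJ)/def2-SVP.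

The phenyl member has a reaction energy of -25.9 kcal/mol in the gas phase, the methyl member one of -29.0 kcal/mol, so that the methyl member lies 3.1 kcal/mol lower.

In a conductor-like polarizable continuum model of acetonitrile the phenyl member shows a reaction energy of -21.4 kcal/mol, the methyl member one of -25.3 kcal/mol, so that the methyl member lies 3.9 kcal/mol lower.

On paper, the methyl member's reaction forwards and the phenyl member's backwards add up to an exchange, whose energy is the methyl member's reaction energy less the phenyl member's.

The step from the gas phase to the conductor-like model of acetonitrile changes the reaction energy of the phenyl member by +4.5 kcal/mol and that of the methyl member by +3.7 kcal/mol; the difference between the two changes by 0.8 kcal/mol, from -3.1 kcal/mol to -3.9 kcal/mol.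

In this class, where 205 pairs of 147 reactions are counted, the median shift of a reaction energy is 2.8 kcal/mol in size, the median change of a difference 0.5 kcal/mol; eight in ten differences change by 1.0 kcal/mol or less; 151 pairs can be ranked in the gas phase, and in the conductor-like model of acetonitrile the ranking is unchanged in 136, reversed in none and lost, as too close, in 15; this pair was itself counted.

In the case of one more pair from this class, the difference in the conductor-like model of acetonitrile can be put equal to the one in the gas phase, a rule that is off by 1.0 kcal/mol or less eight times out of ten; in 136 of the 151 ranked pairs the lower member stays the same; one reaction energy alone shifts by 2.8 kcal/mol in the median, at least double the 0.5 kcal/mol of a difference; whether the continuum model is right in itself, these counts do not say.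

Held against that rule, this pair's difference changes by 0.8 kcal/mol, within the rule's 1.0 kcal/mol; the methyl member stays the lower member, in the gas phase and in the conductor-like model of acetonitrile.

How often such an estimate holds was counted on some computed cases of the class; for further cases it may hold less often.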